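Start with what sits around the two carbons that hold the sulfur. The starting material, `C[Si](C)(C)C[C@H:7]1[CH:6]=[CH:1][CH2:3][S:5]1(=O)=O`, is a five-membered ring sulfone with one ring double bond. S5 carries two oxygens and is bonded to C3 and C7. C3 is a plain methylene with two hydrogens, and its other neighbour is C1. C7 bears one hydrogen and the trimethylsilylmethyl group, and its other neighbour is C6. C6 and C1 hold the ring double bond. C7 is a stereocentre, and the two paths are drawn from its two mirror-image forms, but either enantiomer can take either path.

The E-alkene path is drawn `C[Si](C)(C)C[C@H:7]1[CH:6]=[CH:1][CH2:3][S:5]1(=O)=O>>C[Si](C)(C)C/[CH:7]=[CH:6]/[CH:1]=[CH2:3].O=[S:5]=O`. The Z-alkene path is drawn `C[Si](C)(C)C[C@@H:7]1[CH:6]=[CH:1][CH2:3][S:5]1(=O)=O>>C[Si](C)(C)C/[CH:7]=[CH:6]\[CH:1]=[CH2:3].O=[S:5]=O`. The bond changes are the same on both. C7-S5 breaks and C3-S5 breaks, and sulfur dioxide leaves. C7-C6 rises to a double bond, C1-C3 rises to a double bond, and C6-C1 drops to a single bond. The two paths differ in the geometry of the new C7-C6 double bond: one ends at the E-alkene and the other at the Z-alkene.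

The forecaster pictured the group on C7 swinging outward or inward during the ring opening. Outward rotation would give the E-alkene and inward rotation would give the Z-alkene. The forecaster reasoned that the inward group would pass close to the hydrogens on C3 and the oxygens of the leaving sulfur dioxide. The forecaster thought that this close passage would raise the energy of that transition state. The forecaster expected that the E-alkene path would have the lower barrier. The forecaster expected a moderate gap between the barriers because the methylene link would let the trimethylsilyl group lean partly away on the inward path.

The level is ωB97M-V/def2-TZVP//B3LYP-D3(BJ)/def2-SVP in the gas phase and the energies are given in electronic energy, unless something else is named; a barrier is counted from the reactant at its lowest located minimum. The blind forecast that the E-alkene path would have the lower barrier holds: the barrier in electronic energy above the reactant at its lowest located minimum at ωB97M-V/def2-TZVP//B3LYP-D3(BJ)/def2-SVP in the gas phase on the Z-alkene path, 36.6 kcal/mol, is higher than that on the E-alkene path, 30.6 kcal/mol. On the size of the gap, the blind forecast of 3.0 kcal/mol for the gap by which the E-alkene path would lie below the other, both barriers taken in electronic energy above the reactant at its lowest located minimum at ωB97M-V/def2-TZVP//B3LYP-D3(BJ)/def2-SVP in the gas phase, came out 3.0 kcal/mol too small. In the calculation, the E-alkene path is favoured over the Z-alkene path, of the paths computed, and the barrier in electronic energy above the reactant at its lowest located minimum at ωB97M-V/def2-TZVP//B3LYP-D3(BJ)/def2-SVP in the gas phase of the Z-alkene path lies 6.0 kcal/mol above that of the E-alkene path. Beside these stands a second pair of barriers: the barrier in electronic energy above the reactant at its lowest located minimum at B3LYP-D3(BJ)/def2-SVP in the gas phase on the Z-alkene path, 24.4 kcal/mol, is higher than that on the E-alkene path, 17.3 kcal/mol. Both paths end at a diene and sulfur dioxide, and the reaction energy in electronic energy between the separate, relaxed molecules of the two sides at ωB97M-V/def2-TZVP//B3LYP-D3(BJ)/def2-SVP in the gas phase on the E-alkene path, 16.3 kcal/mol, and that on the Z-alkene path, 16.8 kcal/mol, are about the same.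

Now the two transition states themselves. Bond orders are Wiberg bond orders in the IAO basis and charges are IAO charges, at B3LYP-D3(BJ)/def2-SVP. The transition state is central in both paths. Take the bond to the substituted carbon: the share of its change in bond order that C7-S5 has made at the E-alkene transition state, 61%, and that at the Z-alkene transition state, 62%, are about the same. On the E-alkene path the two breaking bonds can be set side by side, and there C7-S5 is further along than C3-S5 at the E-alkene transition state.

The charges come next, atom by atom. At the substituted carbon, the charge on C7 at the E-alkene transition state, -0.11 e, is more positive than that at the Z-alkene transition state, -0.14 e. At the methylene carbon, the charge on C3 at the E-alkene transition state, -0.38 e, is more negative than that at the Z-alkene transition state, -0.34 e. At the sulfur, the charge on S5 at the Z-alkene transition state, 1.49 e, is more negative than that at the E-alkene transition state, 1.53 e.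

That leaves the bond to the methylene carbon, where the share of its change in bond order that C3-S5 has made at the Z-alkene transition state, 51%, is larger than that at the E-alkene transition state, 29%. Does the share of its bond-order change that C3-S5 has made go along with the barrier here?

In this pair the lower barrier in electronic energy above the reactant at its lowest located minimum at ωB97M-V/def2-TZVP//B3LYP-D3(BJ)/def2-SVP in the gas phase goes with the smaller share of its change in bond order that C3-S5 has made at the transition state.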